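One molecule, `Br[C:1]([CH:9]=[CH2:5])=[CH2:3]`, is a chain of four carbons with a double bond at each end: C1 carries a bromine atom and is double-bonded to the methylene end C3, while C9 carries one hydrogen and is double-bonded to the other methylene end, C5. C1 and C9 are the two inner carbons of this chain, joined by a single bond. The reacting ends C3 and C5 carry hydrogens alone, the bromine stands on the carbon next to C3, and the hydrogen-bearing C9 stands next to C5. The other molecule, `COC(=O)[CH:4]=[O:7]`, is the methyl ester of glyoxylic acid: its aldehyde carbon C4 carries one hydrogen and the methyl ester group and is double-bonded to the aldehyde oxygen O7. The ester group thus stands directly on a reacting atom, and O7 carries no substituent. In one step, a new bond C5-C4 forms and a new bond C3-O7 forms. In the same step, C4-O7, C5-C9 and C1-C3 each drop to a single bond, and C9-C1 rises to a double bond. The reacting atoms form a ring of six atoms at the transition state, whose shape is endo, with the ester carbonyl group s-trans to the reacting C4-O7 double bond. No bond within the ester group changes, and the carbon-bromine bond stays in place. The product, `COC(=O)[C@@H:4]1[CH2:5][CH:9]=[C:1](Br)[CH2:3][O:7]1`, is a six-membered ring with one oxygen atom, which runs from O7 through C4, C5, C9, C1 and C3 back to O7. The ester group remains on C4, a ring carbon next to O7 that also holds one hydrogen and is drawn as a single stereocentre. The bromine remains on C1, an alkene carbon of the ring, and C9 keeps its hydrogen. C3 and C5 are ring methylene groups, C3 bonded to O7 and C5 bonded to C4.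

This reaction's class has a card, which rests on 30 reactions of our own computing; each is, as drawn, a hetero-Diels-Alder reaction of a diene with a heterodienophile, and has a path that joins its two ends; all of them are computed here along the path that takes the endo approach, and pair a 2-substituted open-chain diene with an aliphatic aldehyde. Energies are electronic energies at ωB97M-V/def2-TZVP//B3LYP-D3(BJ)/def2-SVP in the gas phase; a barrier counts from the separated molecules. From 19.1 kcal/mol to 29.4 kcal/mol run the middle eight tenths of the card's barriers; the median of all is 27.0 kcal/mol. The card's test on itself: each member is left out in turn and given the median of the others; the mean absolute error is 2.6 kcal/mol, and 60% of the estimates lie within two kcal/mol. The card's estimate for this reaction, made without it, comes to 27.0 kcal/mol. Its calculated barrier is 19.2 kcal/mol. Among the card's barriers this one lies at the lower edge of the span that holds eight of ten. At 7.8 kcal/mol too high, the estimate's miss is larger than the card's mean error of 2.6 kcal/mol. At the saddle point, C5-C4: between 2.03 Å and 2.10 Å in eight of ten of the card's reactions, 2.06 Å by the card's estimate, 2.08 Å in the calculation; C3-O7: between 1.95 Å and 2.04 Å in eight of ten of the card's reactions, 2.00 Å by the card's estimate, 1.99 Å in the calculation. The saddle point is central, judged by how far the bond changes have come.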